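`c1ccc([C:1]2=[N:7][C@@H:5](c3ncco3)[CH2:4]2)cc1`

Two groups flank the reacting atoms in this case. A phenyl group sits on C1, and an oxazole ring, joined through the carbon between its oxygen and its nitrogen, sits on C5, which also carries one hydrogen. C4, a methylene group, is bonded to both C1 and C5. The reaction as drawn is `c1ccc([C:1]2=[N:7][C@@H:5](c3ncco3)[CH2:4]2)cc1>>c1ccc([C:1](/[N:7]=[CH:5]\c2ncco2)=[CH2:4])cc1`. The four-membered ring of the left-hand structure is made up of C1, N7, C5 and C4, and the right-hand structure has no such ring. The step drawn here, read from left to right, is a four-electron ring opening of a 1-azetine. The C4-C5 bond breaks. C4-C1 rises to a double bond, N7-C5 rises to a double bond, and C1-N7 drops to a single bond. On the right-hand side the phenyl group is still on C1 and the oxazole ring still on C5, while C4 has become a terminal methylene.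

The saddle point of this step and the minima on both sides were optimised at B3LYP-D3(BJ)/def2-SVP, and the two further levels discussed here are single points on those geometries. What follows is electronic energy at B3LYP-D3(BJ)/def2-SVP in the gas phase wherever nothing else is named, with each barrier counted from the reactant at its lowest located minimum. What does each further level do to the barrier of this one step, and what height results at each?

For the first of the two single-point levels, going from B3LYP-D3(BJ)/def2-SVP to M06-2X/6-311+G(d,p)//B3LYP-D3(BJ)/def2-SVP, in electronic energy in the gas phase, raises the barrier, counted from the reactant at its lowest located minimum, by 4.4 kcal/mol. For the second, going from B3LYP-D3(BJ)/def2-SVP to M06-2X/def2-TZVP//B3LYP-D3(BJ)/def2-SVP, in electronic energy in the gas phase, raises the barrier, counted from the reactant at its lowest located minimum, by 4.3 kcal/mol. As for the heights themselves, the barrier in electronic energy above the reactant at its lowest located minimum in the gas phase, always with the saddle point and the minima on both sides as optimised at B3LYP-D3(BJ)/def2-SVP, comes to 33.8 kcal/mol at B3LYP-D3(BJ)/def2-SVP, 38.1 kcal/mol at M06-2X/6-311+G(d,p) and 38.1 kcal/mol at M06-2X/def2-TZVP.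

Now the balance between the ring and the open chain. For this passage the calculation arrives at a -2.1 kcal/mol reaction energy in electronic energy between the separate, relaxed molecules of the two sides at B3LYP-D3(BJ)/def2-SVP in the gas phase. Then comes a 2.7 kcal/mol reaction energy in electronic energy between the separate, relaxed molecules of the two sides at M06-2X/6-311+G(d,p)//B3LYP-D3(BJ)/def2-SVP in the gas phase. The last entry is a 1.9 kcal/mol reaction energy in electronic energy between the separate, relaxed molecules of the two sides at M06-2X/def2-TZVP//B3LYP-D3(BJ)/def2-SVP in the gas phase.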